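`c1ccc([S@:1]([S:8][CH3:9])=[O:7])nc1`

Notes to self, reading the drawing. S1 carries the stereo mark: it bears the sulfinyl oxygen O7, the sulfur S8, and a pyridine ring joined through the ring carbon next to the ring nitrogen. S8 has two neighbours, S1 and the methyl carbon C9, and C9 bears three hydrogens, one of them H9.

The reaction as drawn: `c1ccc([S@:1]([S:8][CH3:9])=[O:7])nc1>>[CH2:9]=[S:8].c1ccc([S:1][OH:7])nc1`.

The step drawn here, read from left to right, is a syn elimination of a thiosulfinate over five centres, giving a thiocarbonyl compound and a sulfenic acid.

H9 is the atom that passes, from C9 to O7: H9-C9 breaks and H9-O7 forms. S8-S1 breaks too, and the molecule comes apart into two products. C9-S8 rises to a double bond, giving thioformaldehyde, `[CH2:9]=[S:8]`, with C9 as its methylene end. S1-O7 drops to a single bond, and in the sulfenic acid `[OH:7][S:1]c1ccccn1` the sulfur S1 holds the pyridine ring and O7, with the former H9 on O7. The stereo mark on S1 stands in the reactant alone. At the saddle point the reacting atoms H9, C9, S8, S1 and O7 form a ring of five atoms.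

One level serves throughout, B3LYP-D3(BJ)/def2-SVP, and the energies are electronic; the structures are the gas-phase ones throughout, and a solvent model is laid on them in single-point calculations; as its zero a barrier has the reactant at its lowest located minimum. The barrier of this step is 16.6 kcal/mol in the gas phase, 18.1 kcal/mol in a conductor-like polarizable continuum model of acetonitrile, a shift of +1.5 kcal/mol with the change of medium. Among the steps counted for the class, 89 in all, a median shift of +0.9 kcal/mol is found, and a span of +0.1 kcal/mol to +1.5 kcal/mol for eight of ten; this step, itself counted, lies at the upper edge of that span. Turning to a further step of this class, the estimate of the barrier in the conductor-like model of acetonitrile is the value in the gas phase plus 0.9 kcal/mol, in most cases within 0.8 kcal/mol (so far does the span reach from its median); the margin speaks of the shift alone and leaves open whether the continuum model is right; with 0.8 kcal/mol of margin on 0.9 kcal/mol, eight cases of ten share the sign of the shift, while its size runs from +0.1 kcal/mol to +1.5 kcal/mol. Carried out on this step, the rule gives 16.6 kcal/mol plus 0.9 kcal/mol, that is 17.5 kcal/mol, while the conductor-like model of acetonitrile gives 18.1 kcal/mol, and that leaves 0.6 kcal/mol, inside the margin; with nothing added the gap would be 1.5 kcal/mol.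

How often such an estimate holds was counted on some computed cases of the class; for further cases it may hold less often.

The def2-SVP basis is too small for the bonds of oxidised sulfur. On the same geometries the more reliable ωB97M-V/def2-TZVP gives this step a gas-phase barrier of 28.0 kcal/mol.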